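`[H]/[N:8]=[CH:5]\C.C[C:9](N)=[O:4]`

Four atoms carry the whole change: C9, O4, C5 and N8, and at the saddle point the reacting atoms form a ring of four atoms. C9 and O4 come from `C[C:9](N)=[O:4]`, where they are joined by a double bond. C5 and N8 come from `[H]/[N:8]=[CH:5]\C`, again joined by a double bond.

What has to happen between them? C9-N8 forms and O4-C5 forms. C9-O4 drops to a single bond, and C5-N8 drops to a single bond as well. The product is `C[C@@:9]1(N)[O:4][C@H:5](C)[NH:8]1`, in which the methyl and amino groups remain on C9 and the other methyl group remains on C5.

Where do the geometries come from? The saddle point and the minima on both sides of it were optimised at B3LYP-D3(BJ)/def2-SVP in the gas phase. The other two levels are single points on those structures.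

How is the climb counted? For what comes next, barriers are counted from the separated molecules; unless something else is named they are given in electronic energy, in the gas phase, at B3LYP-D3(BJ)/def2-SVP.

How high is the saddle point at the geometry's own level? The optimised structures yield a barrier in electronic energy above the separated molecules at B3LYP-D3(BJ)/def2-SVP in the gas phase that comes to 42.5 kcal/mol.

What does the next level make of the same step? The single points there give a barrier in electronic energy above the separated molecules at M06-2X/def2-TZVP//B3LYP-D3(BJ)/def2-SVP in the gas phase that comes to 44.3 kcal/mol.

And the third level? Here the calculation arrives at a barrier in electronic energy above the separated molecules at ωB97M-V/def2-TZVP//B3LYP-D3(BJ)/def2-SVP in the gas phase that comes to 43.4 kcal/mol.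

How far does each of these two stand from the geometry's own level? To begin, set against B3LYP-D3(BJ)/def2-SVP, M06-2X/def2-TZVP//B3LYP-D3(BJ)/def2-SVP raises the barrier, counted from the separated molecules, by 1.8 kcal/mol, both in electronic energy in the gas phase.

Set against B3LYP-D3(BJ)/def2-SVP, ωB97M-V/def2-TZVP//B3LYP-D3(BJ)/def2-SVP moves the barrier, counted from the separated molecules, by 0.9 kcal/mol, which counts as about the same, both in electronic energy in the gas phase.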